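Student: When the alkene and the formyl cyanide add to each other, which bond goes first, and how high is the climb?

Start with what the drawings show. In `C[C:7](C)=[CH2:3]` the carbon C7 carries two methyl groups and is doubly bonded to the methylene end C3. In `N#[C:1][CH:4]=O` the carbon C4 bears a hydrogen and a doubly bonded oxygen, and it is joined to C1, the carbon of the cyano group. The product is `C[C:7](C)([C:1]#N)[CH2:3][CH:4]=O`. Comparing the two sides, C3-C4 forms, C7-C1 forms, and C4-C1 breaks. The link C7-C3 drops to a single bond. The reacting atoms C7, C3, C4 and C1 make a ring of four atoms at the transition state.

What would somebody expect from these drawings alone? The forecaster reasoned that C3 would be the attacking end of the alkene, since the two methyl groups should steady positive charge on C7. It thought that the cyano group would draw electron density from C4, so that C4 should take up the attack. The forecaster concluded that the bond from C3 to C4 would begin to close and that the bond from C4 to C1 would lengthen only once charge had built up. It pictured a charge-separated stretch before the cyano group moves over, so the path was expected to run in two stages through one saddle. The forecaster judged that the transition state would be central. It expected a costly climb, since a four-centre arrangement was thought to be unfavourable and charge separation should be expensive without a medium around it.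

Now to the path itself, and two conventions come with it. Throughout, energies are given in electronic energy at B3LYP-D3(BJ)/def2-SVP in the gas phase, unless something else is named, and a barrier is counted from the complex of the two partners. Also, the bond orders are of Wiberg's kind, in the IAO basis.

Look at the reactant end, where the question is how the four ring atoms stand to one another: at 1% of the stretch of the path in which the bonds change the electronic energy at B3LYP-D3(BJ)/def2-SVP in the gas phase is 11.5 kcal/mol above the complex of the two partners, with C7-C1 at 2.63 Å (bond order 0.02), C3-C4 at 2.28 Å (0.15), C4-C1 at 1.48 Å (0.99).

Where along the stretch does the saddle sit? On its position: the blind forecast that the transition state would be central holds: judged by how far the bond changes have come, the transition state is central. At that saddle, at the transition state, C4-C1 is less advanced than C3-C4.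

Which of these two bonds moves sooner over the whole path? On the sequence: the blind forecast that C3-C4 would change before C4-C1 along the path holds: along the path C4-C1 lags behind C3-C4.

Does the path show separate phases? On its shape: the forecast that the path would run in two stages does not hold: the path runs in one stage.

Next, turn to the product end and look at the same three distances again, now with the cyano carbon next to C7: at 99% of the stretch of the path in which the bonds change the electronic energy at B3LYP-D3(BJ)/def2-SVP in the gas phase is -6.9 kcal/mol above the complex of the two partners, with C7-C1 at 1.61 Å (bond order 0.93), C3-C4 at 1.52 Å (0.97), C4-C1 at 2.29 Å (0.06).

That leaves the height of the climb. For the top of the path the calculation gives a barrier of 43.8 kcal/mol in electronic energy above the complex of the two partners at B3LYP-D3(BJ)/def2-SVP in the gas phase. On the same geometries the calculation gives a barrier of 44.8 kcal/mol in electronic energy above the complex of the two partners at ωB97M-V/def2-TZVP//B3LYP-D3(BJ)/def2-SVP in the gas phase. On the height: the blind forecast of 38.0 kcal/mol for the barrier in electronic energy above the complex of the two partners at B3LYP-D3(BJ)/def2-SVP in the gas phase came out 5.8 kcal/mol too low.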